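`C1CC1[N+:7](=[CH2:8])[O-:3].C/[CH:9]=[N:2]/C`

Start with the ring of five reacting atoms at the saddle point, C8, N7, O3, N2 and C9, where the bonds change; the reaction as drawn is `C1CC1[N+:7](=[CH2:8])[O-:3].C/[CH:9]=[N:2]/C>>C[C@H:9]1[CH2:8][N:7](C2CC2)[O:3][N:2]1C`. The step drawn here, read from left to right, is a 1,3-dipolar cycloaddition of a nitrone to an imine. This way round is one of two ways in which these two partners could add; calculation alone does not settle which way such partners take in an experiment. Take the nitrone, `[CH2:8]=[N+:7]([O-:3])C1CC1`. N7 holds the formal positive charge and bears a cyclopropyl group, O3 with the formal negative charge, and a double bond to the methylene carbon C8. The imine, `C/[CH:9]=[N:2]/C`, has a double bond between C9 and N2; C9 bears a methyl group and one hydrogen, and N2 bears a methyl group. Two bonds form: C8-C9 joins the methylene end of the nitrone to the imine carbon, and O3-N2 joins the nitrone oxygen to the imine nitrogen. C8-N7 drops to a single bond, and C9-N2 drops to a single bond. The shape at the saddle point is exo, with the methyl group on C9 pointing away from N7. What is new in the product, `C[C@H:9]1[CH2:8][N:7](C2CC2)[O:3][N:2]1C`, is a ring closed through both new bonds. The formal charges on N7 and O3 are gone, N2 now bears O3, and C9 is a stereocentre with its methyl group, hydrogen, C8 and N2. The two barriers are taken from the separated molecules; one level serves throughout, B3LYP-D3(BJ)/def2-SVP, for geometries and harmonic frequencies too; free energies are for ideal gases at 1 atm each, 298.15 K; in this class two molecules meet at the saddle point. Zero-point energy, thermal enthalpy and entropy all change on the way up; the first two changes, and minus the temperature times the third, make the electronic barrier a free energy of activation. The correction of +14.4 kcal/mol carries this step's electronic barrier, 24.5 kcal/mol, to the barrier in free energy, 38.9 kcal/mol. Two molecules become one unit at the saddle point, so free motion turns into vibration: the entropy term alone comes to +13.5 kcal/mol. The class is counted over 65 steps: their median correction is +15.0 kcal/mol, and four in five of them fall between +14.4 kcal/mol and +15.8 kcal/mol; the step told here lies at the lower end of that range. With 15.0 kcal/mol added, the electronic barrier met the barrier in free energy within 0.8 kcal/mol in at least four of five counted steps; the same serves for a further step of the class. Here: 24.5 kcal/mol plus 15.0 kcal/mol makes 39.5 kcal/mol, against 38.9 kcal/mol computed: 0.6 kcal/mol apart, inside the margin.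

How often such an estimate holds was counted on some computed cases of the class; for further cases it may hold less often.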